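`CO[C:3]1=[CH:2][CH2:4][CH2:6][CH:5]=[C:1]1C.[CH:10]#[CH:12]`

Both reactions move two hydrogens from a six-membered ring onto acetylene, `C#C`, and both keep the same ring carbons and the same methyl group on C1. The methoxy member is drawn as `CO[C:3]1=[CH:2][CH2:4][CH2:6][CH:5]=[C:1]1C.[CH:10]#[CH:12]>>CO[c:3]1[cH:2][cH:4][cH:6][cH:5][c:1]1C.[CH2:10]=[CH2:12]`. H4 passes from C4 to C10, and H6 passes from C6 to C12. Two bonds form, H4-C10 and H6-C12, and two break, H4-C4 and C6-H6.

The ethoxy member starts from `CCO[C:3]1=[CH:2][CH2:4][CH2:6][CH:5]=[C:1]1C` where the methoxy member starts from `CO[C:3]1=[CH:2][CH2:4][CH2:6][CH:5]=[C:1]1C`. The one change is the group on C3, methoxy in one member and ethoxy in the other. None of the four bonds touches C3, and C2 stands between C3 and C4. The atoms that differ sit on the oxygen, outside the ring. How high is the barrier of each member? How far has each of the four bonds come in each transition state? Where does the step end?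

Energies are given in electronic energy at ωB97M-V/def2-TZVP//B3LYP-D3(BJ)/def2-SVP in the gas phase and a barrier is counted from the separated molecules, unless something else is named. For this pair, from the ethoxy member to the methoxy member the barrier in electronic energy above the separated molecules at ωB97M-V/def2-TZVP//B3LYP-D3(BJ)/def2-SVP in the gas phase goes down by 1.4 kcal/mol, from 35.9 kcal/mol to 34.5 kcal/mol.

Next come the two transition states. The bond orders are of Wiberg's kind, in the IAO basis and the charges are IAO charges, at B3LYP-D3(BJ)/def2-SVP. The transition state is early in both members. Of the two breaking bonds, H4-C4 sits on the carbon joined to C2. How does it stand against C6-H6? At the transition state of the methoxy member, H4-C4 and C6-H6 are about equally far along, and at the transition state of the ethoxy member, H4-C4 and C6-H6 are about equally far along. How does H4-C4 stand against H4-C10, the new bond to the same hydrogen? H4-C4 and H4-C10 are about equally far along at the transition state of the methoxy member, and H4-C4 and H4-C10 are about equally far along at the transition state of the ethoxy member. The hydrogen H6 raises the same question for C6-H6 and H6-C12. At the transition state of the methoxy member, C6-H6 and H6-C12 are about equally far along, and at the transition state of the ethoxy member, C6-H6 and H6-C12 are about equally far along. On acetylene, how do the two new bonds stand against each other? At the transition state of the methoxy member, H4-C10 and H6-C12 are about equally far along, and at the transition state of the ethoxy member, H4-C10 and H6-C12 are about equally far along. Member against member, the two members are about the same in the share of its change in bond order that H4-C10 has made, the share of its change in bond order that H6-C12 has made, the share of its change in bond order that H4-C4 has made, the share of its change in bond order that C6-H6 has made, the charge on H4, the charge on C4, the charge on C6, the charge on H6, the charge on C10 and the charge on C12, all at the transition state.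

Where does the step end? The reaction energy in electronic energy between the separate, relaxed molecules of the two sides at ωB97M-V/def2-TZVP//B3LYP-D3(BJ)/def2-SVP in the gas phase for the ethoxy member, -49.0 kcal/mol, and that for the methoxy member, -48.9 kcal/mol, are about the same. A second pair of barrier values closes the comparison: the barrier in electronic energy above the separated molecules at B3LYP-D3(BJ)/def2-SVP in the gas phase for the methoxy member, 23.5 kcal/mol, is lower than that for the ethoxy member, 24.7 kcal/mol.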